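`O=[C:5]=[NH:1].C=[CH:6]NC(=O)O`

The groups at the reacting atoms can be read straight off the drawing: C5 bears a doubly bonded oxygen and N1, N1 bears one hydrogen, and C6 bears H6, a methylene end and the nitrogen of a carbamic acid group: `O=[C:5]=[NH:1].C=[CH:6]NC(=O)O>>C=[C:6](NC(=O)O)[C:5](=O)[NH2:1]`. Sorted by what happens to the bonds, this step stands with steps that start from two molecules, from a public data set, recomputed alike, in which likewise a carbon-carbon bond forms, a hydrogen-nitrogen bond forms, a carbon-hydrogen bond breaks and a carbon-nitrogen double bond becomes a single bond. The class takes in which changing bonds share an atom and leaves out all else in a structure; in size the members go up to 10 non-hydrogen atoms. The molecule holding C5 and N1 is isocyanic acid, `[NH:1]=[C:5]=O`, with C5 as the central atom of its chain of three heavy atoms. The molecule holding C6 is a carbamic acid with a vinyl group on its nitrogen, `C=[CH:6]NC(=O)O`. C6 is the vinyl carbon joined to that nitrogen, and H6 is its one hydrogen. The nitrogen on C6 also bears one hydrogen and the acid carbon, which holds a doubly bonded oxygen and a hydroxyl group. In this step C5-C6 forms and joins the two molecules. C6-H6 breaks and N1-H6 forms, which carries H6 from one molecule across to the other. C5-N1 drops to a single bond. At the saddle point C5, C6, H6 and N1 form a ring of four atoms. In the product, `C=[C:6](NC(=O)O)[C:5]([NH2:1])=O`, C6 bears C5 in place of H6, and C5 and N1 make up a primary amide whose nitrogen has two hydrogens. Barriers from the separated molecules, in electronic energy, in the gas phase, on geometries optimised at B3LYP-D3(BJ)/def2-SVP. At B3LYP-D3(BJ)/def2-SVP this step's barrier is 58.1 kcal/mol, at ωB97M-V/def2-TZVP 63.4 kcal/mol: a move by +5.3 kcal/mol. The 76 steps of its class computed alike show +3.7 kcal/mol in the median for that change, eight of ten between +1.5 kcal/mol and +6.8 kcal/mol: this step lies inside that span. What carries over to a next step computed alike is the barrier at B3LYP-D3(BJ)/def2-SVP plus the class's median, with an allowance of 3.1 kcal/mol, as an estimate of the barrier at ωB97M-V/def2-TZVP: the sum lay that near in eight of ten or more of the steps counted. This step's own barriers, 58.1 kcal/mol at B3LYP-D3(BJ)/def2-SVP and 63.4 kcal/mol at ωB97M-V/def2-TZVP, differ by 5.3 kcal/mol; the sum with the median, 61.8 kcal/mol, is 1.6 kcal/mol off, within the allowance. This step is one of the 76 steps counted.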